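Look at the structures as drawn, before any calculation. In `C[C:1](=[O:7])/C(N)=C\O` the carbonyl carbon C1 carries a methyl group and the 1-amino-2-hydroxyvinyl group, joined through a carbon. In `C[C:1](=[O:7])N(C)C=O` it carries the same methyl group and the formyl(methyl)amino group, joined through a nitrogen. The partner in both reactions is methane, `[CH4:5]`. What has been changed? One group, and it stands directly on C1, a reacting atom. Which bonds must change? C1-C5 forms, O7-H5 forms, C5-H5 breaks and C1-O7 drops to a single bond, all in the same step. The reacting atoms form a ring of four atoms at the transition state.

What might the group do? The forecaster reasoned that the amino and hydroxyl groups of the vinyl member would feed electron density into the carbonyl, but it was mistaken about the amino group, which stands on the α carbon: only the hydroxyl group can do so by conjugation. It reasoned that C1 would then be less electron-poor. The forecaster argued that this conjugation would have to be given up as C1 goes tetrahedral. It thought the hydroxyl group might also tie up O7. In the formyl(methyl)amino member the nitrogen lone pair would be shared between two carbonyls, and C1 should stay comparatively electrophilic. The forecaster expected the formyl(methyl)amino member to have the lower barrier, and it guessed a figure for the gap.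

Unless something else is named, an energy here is an electronic energy at ωB97M-V/def2-TZVP on geometries from B3LYP-D3(BJ)/def2-SVP in the gas phase, and a barrier is counted from the complex of the two partners. On the order of the two members in the calculation, the blind forecast that the formyl(methyl)amino member would have the lower barrier does not hold: the barrier in electronic energy above the complex of the two partners at ωB97M-V/def2-TZVP//B3LYP-D3(BJ)/def2-SVP in the gas phase for the formyl(methyl)amino member, 82.8 kcal/mol, is higher than that for the 1-amino-2-hydroxyvinyl member, 81.5 kcal/mol. The blind forecast of 5.0 kcal/mol for the gap by which the formyl(methyl)amino member would lie below the other, both barriers taken in electronic energy above the complex of the two partners at ωB97M-V/def2-TZVP//B3LYP-D3(BJ)/def2-SVP in the gas phase, came out 6.3 kcal/mol too large. Computed member against member, the barrier in electronic energy above the complex of the two partners at ωB97M-V/def2-TZVP//B3LYP-D3(BJ)/def2-SVP in the gas phase of the formyl(methyl)amino member lies 1.3 kcal/mol above that of the 1-amino-2-hydroxyvinyl member.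

Now look at each transition state, and judge for yourself what you see. By bond order is meant the Wiberg bond order in the IAO basis, at B3LYP-D3(BJ)/def2-SVP. The group stands on C1. The next bond to ask about is C1-C5. In the optimised structures, C1-C5 at the transition state of the formyl(methyl)amino member, 2.20 Å, is longer than that bond at the transition state of the 1-amino-2-hydroxyvinyl member, 2.00 Å. And the other new bond, at the oxygen? O7-H5 at the transition state of the 1-amino-2-hydroxyvinyl member, 1.31 Å, is longer than that bond at the transition state of the formyl(methyl)amino member, 1.21 Å.

How do the bonds stand within each member? At the transition state of the 1-amino-2-hydroxyvinyl member, C1-C5 is less advanced than C5-H5, and C5-H5 is further along than O7-H5 at the transition state of the 1-amino-2-hydroxyvinyl member. Turn to the other member: at the transition state of the formyl(methyl)amino member, C5-H5 is further along than C1-C5, and at the transition state of the formyl(methyl)amino member, C5-H5 is further along than O7-H5. What about the three bonds as a set? The two members are about the same in the mean share of their change in bond order that the three forming and breaking bonds have made and the synchronicity, all at the transition state. And the place of the saddle point on the path? The transition state is central in both members.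

Where does each step end? The reaction energy in electronic energy between the minima at the two ends of the path at ωB97M-V/def2-TZVP//B3LYP-D3(BJ)/def2-SVP in the gas phase for the 1-amino-2-hydroxyvinyl member, -2.4 kcal/mol, is lower than that for the formyl(methyl)amino member, 6.6 kcal/mol.

That leaves the bond that has to break, C5-H5. C5-H5 at the transition state of the 1-amino-2-hydroxyvinyl member, 1.38 Å, is shorter than that bond at the transition state of the formyl(methyl)amino member, 1.50 Å. Does the C5-H5 distance go along with the barrier in this pair?

In this pair the lower barrier in electronic energy above the complex of the two partners at ωB97M-V/def2-TZVP//B3LYP-D3(BJ)/def2-SVP in the gas phase goes with the shorter C5-H5 distance at the transition state.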